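How high is the barrier of the step `C[C@@:6]1(c2ccccn2)[CH:9]=[CH:1][CH2:3][S:2]1(=O)=O>>C/[C:6](c1ccccn1)=[CH:9]/[CH:1]=[CH2:3].O=[S:2]=O`, where does this step stand among its class, and what is to be allowed for on a next step of that class? C6 carries a methyl group and a pyridine ring, attached through the ring carbon next to the ring nitrogen, and it is also bonded to S2 and C9. S2 bears two oxo groups and is bonded to C6 and C3. C3 is a methylene carbon with two hydrogens, and C9 and C1 each bear one hydrogen and are joined by a double bond. As drawn, from left to right, this step is a cheletropic loss of sulfur dioxide from a 3-sulfolene to a diene.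

The reactant `C[C@@:6]1(c2ccccn2)[CH:9]=[CH:1][CH2:3][S:2]1(=O)=O` is a five-membered ring of C6, C9, C1, C3 and S2: four carbons and one sulfur. As drawn, C6 is a stereocentre, with the methyl carbon, the pyridine ring, C9 and S2 as its four neighbours. Two bonds break, C6-S2 and C3-S2, so S2 loses both of its ring bonds and departs with its two oxygens as `O=S=O`. No bond forms. C6-C9 rises to a double bond, C1-C3 rises to a double bond, and C9-C1 drops to a single bond. The pyridine ring and the methyl group are untouched by these changes. In the open-chain diene `[CH2:3]=[CH:1]/[CH:9]=[C:6](/C)c1ccccn1`, C6 now bears the methyl group and the pyridine ring and is no longer a stereocentre, while C3 is a terminal methylene. As drawn, the methyl group and C1 stand trans across C6-C9.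

Counted from the reactant at its lowest located minimum: electronic energies, gas phase, geometries from B3LYP-D3(BJ)/def2-SVP throughout. 19.2 kcal/mol at B3LYP-D3(BJ)/def2-SVP, 33.5 kcal/mol at ωB97M-V/def2-TZVP: this step's barrier moves by +14.3 kcal/mol between the two. The class's own record, 477 steps computed alike: a median move of +14.2 kcal/mol, eight of ten from +13.2 kcal/mol to +15.4 kcal/mol: this step lies inside that span. The barrier at B3LYP-D3(BJ)/def2-SVP with the class's median added came within 1.2 kcal/mol of the barrier at ωB97M-V/def2-TZVP in eight of ten or more of these steps: allow for as much on a next step of the class. This step's own sum, 33.4 kcal/mol, misses its barrier at ωB97M-V/def2-TZVP by 0.1 kcal/mol: within the allowance.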